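On the left of `C/[N:2]=[C:9](\C(F)(F)F)[O:6][c:8]1ccccc1>>C[N:2]([C:9](C(F)(F)F)=[O:6])[c:8]1ccccc1`, N2 carries a methyl group and is joined by a double bond to C9, C9 carries the trifluoromethyl group, and O6 links C9 to C8 of the phenyl ring. On the right, N2 carries the methyl group, the phenyl ring through C8, and C9, which now bears a doubly bound O6 beside the trifluoromethyl group.

The step drawn here, read from left to right, is a Chapman rearrangement.

The drawing fixes what must change. C8-N2 forms and C8-O6 breaks. O6-C9 rises to a double bond and C9-N2 drops to a single bond. The phenyl ring thus moves from O6 to N2 within one molecule.

One would expect the lone pair of N2 to attack C8 as the oxygen departs. The forecaster reasoned that the phenyl ring would pay the full price of attack at C8 with no substituent to carry the negative charge. It thought the geometry would force a poor angle of attack. The trifluoromethyl group on C9 should draw electron density from N2 and should reduce its power as a nucleophile. The same group might make O6 a slightly better leaving partner. The forecaster concluded that the step would be a hard one.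

For the end of the step, the forecaster expected the product to lie below the reactant. It reasoned that an amide with a methyl and a phenyl group on nitrogen should be better stabilised than an imidate with its oxygen tied up in an aryl ether. The new carbon-oxygen double bond should be strong as well. The forecaster judged that the trifluoromethyl group would not alter this picture much.

The height of the saddle point is the first question. What follows is electronic energy at ωB97M-V/def2-TZVP on geometries from B3LYP-D3(BJ)/def2-SVP in the gas phase wherever nothing else is named, with each barrier counted from the reactant at its lowest located minimum. The calculation arrives at a barrier of 43.6 kcal/mol in electronic energy above the reactant at its lowest located minimum at ωB97M-V/def2-TZVP//B3LYP-D3(BJ)/def2-SVP in the gas phase. The blind forecast of 47.0 kcal/mol for the barrier in electronic energy above the reactant at its lowest located minimum at ωB97M-V/def2-TZVP//B3LYP-D3(BJ)/def2-SVP in the gas phase came out 3.4 kcal/mol too high.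

The count can begin elsewhere. Another starting point gives the same saddle point a barrier of 45.2 kcal/mol in electronic energy above the minimum at the reactant end of the path at ωB97M-V/def2-TZVP//B3LYP-D3(BJ)/def2-SVP in the gas phase.

The geometries can also stay while the level of theory changes. Keeping the structures of the saddle point and of the minima on both sides as B3LYP-D3(BJ)/def2-SVP gave them, the barrier in electronic energy above the reactant at its lowest located minimum in the gas phase is 43.7 kcal/mol at B3LYP-D3(BJ)/def2-SVP, 47.3 kcal/mol at M06-2X/6-311+G(d,p), 43.8 kcal/mol at PBE0-D3(BJ)/def2-SVP, 43.8 kcal/mol at ωB97X-D/6-311+G(d,p) and 43.6 kcal/mol at ωB97M-V/def2-TZVP. Level by level, in electronic energy in the gas phase, the change from B3LYP-D3(BJ)/def2-SVP to M06-2X/6-311+G(d,p)//B3LYP-D3(BJ)/def2-SVP raises the barrier, counted from the reactant at its lowest located minimum, by 3.6 kcal/mol. Next, in electronic energy in the gas phase, the change from B3LYP-D3(BJ)/def2-SVP to PBE0-D3(BJ)/def2-SVP//B3LYP-D3(BJ)/def2-SVP moves the barrier, counted from the reactant at its lowest located minimum, by 0.1 kcal/mol, which counts as about the same. Then, in electronic energy in the gas phase, the change from B3LYP-D3(BJ)/def2-SVP to ωB97X-D/6-311+G(d,p)//B3LYP-D3(BJ)/def2-SVP moves the barrier, counted from the reactant at its lowest located minimum, by 0.2 kcal/mol, which counts as about the same.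

Where the step leads is the remaining question. The path ends with a reaction energy in electronic energy between the minima at the two ends of the path at ωB97M-V/def2-TZVP//B3LYP-D3(BJ)/def2-SVP in the gas phase that comes to -18.0 kcal/mol. The geometry's own level gives a reaction energy in electronic energy between the minima at the two ends of the path at B3LYP-D3(BJ)/def2-SVP in the gas phase that comes to -19.1 kcal/mol. The step also has a reaction energy in electronic energy between the separate, relaxed molecules of the two sides at ωB97M-V/def2-TZVP//B3LYP-D3(BJ)/def2-SVP in the gas phase that comes to -21.6 kcal/mol. As for the energy of the whole step, the blind forecast of -18.0 kcal/mol for the reaction energy in electronic energy between the separate, relaxed molecules of the two sides at ωB97M-V/def2-TZVP//B3LYP-D3(BJ)/def2-SVP in the gas phase came out 3.6 kcal/mol too high.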